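What does it cost to get from the left side to the right side of `CC(C)(C)c1cc[nH:6]c(=[S:2])c1.[OH2:5]>>CC(C)(C)c1cc[n:6]c([SH:2])c1.[OH2:5]`? The step drawn here, read from left to right, is a tautomerisation by a 1,3-proton shift over one relay molecule. Partner A is `CC(C)(C)c1cc[nH:6]c(=[S:2])c1`, which bears S2, N6 and H6, and partner B is `[OH2:5]`, which bears H5 and O5.

Start with the drawing. Partner A holds a six-membered ring with a tert-butyl group on it. N6 sits in that ring and carries H6, and S2 is double-bonded to the ring carbon next to N6. On the right of the arrow, N6 has no hydrogen and S2 carries the former H5. Two bonds break, H6-N6 and O5-H5, and two form, H6-O5 and S2-H5. Partner B therefore takes in H6 and hands over H5, and it ends up as a water molecule again. That leaves plain questions. Does the relay happen in one go, or does one hydrogen cross while the other waits? And where do H6 and H5 stand at the transition state?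

The optimised structure has lengths of 1.09 Å for H6-O5 and 1.65 Å for S2-H5 and 1.48 Å for H6-N6 and 1.23 Å for O5-H5 at the transition state. What moves at this saddle point? It has a single imaginary frequency of 1171i cm-1. Of the stretching of the four forming and breaking bonds in the imaginary mode, O5-H5 makes up 44%, and of the stretching of the four forming and breaking bonds in the imaginary mode, S2-H5 makes up 43%.

For the next questions, by bond order is meant the Wiberg bond order in the IAO basis, by charge the IAO charge, at B3LYP-D3(BJ)/ma-def2-SVP (with p functions on hydrogen). How far has each bond come? On the side of H6, H6-N6 has covered 74% of the way to its product bond order at the transition state, and H6-O5 has covered 74% of the way to its product bond order. Along the path H6-O5 and H6-N6 change together. On the side of H5, O5-H5 has covered 47% of the way to its product bond order at the transition state, and S2-H5 has covered 48% of the way to its product bond order. H6-N6 is further along than O5-H5 at the transition state. For the pair that is breaking, the bond order of O5-H5 at the transition state, 0.42, is larger than that of H6-N6, 0.31. For the pair that is forming, the bond order of H6-O5 at the transition state, 0.56, and that of S2-H5, 0.51, are about the same.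

Where does that put the saddle point between the two sides? The four forming and breaking bonds have made 61% of their change in bond order on average at the transition state, and this is a late transition state. Does the path split into stages? Along the path the bonds change in one stage.

What happens to the charge on the two ring-side atoms? N6 has a charge of -0.17 e on N6 at the reactant end of the path and a charge of -0.27 e on N6 at the transition state. S2 has a charge of -0.47 e on S2 at the reactant end of the path and a charge of -0.34 e on S2 at the transition state.

Now for the price. The level here is M06-2X/def2-TZVP//B3LYP-D3(BJ)/ma-def2-SVP (with p functions on hydrogen) in a conductor-like polarizable continuum model of water and the kind of energy electronic energy, save where another is named; a barrier is measured from the separated molecules; the geometries were optimised in that medium too. The calculation arrives at a barrier of 13.9 kcal/mol in electronic energy above the separated molecules at M06-2X/def2-TZVP//B3LYP-D3(BJ)/ma-def2-SVP (with p functions on hydrogen) in a conductor-like polarizable continuum model of water.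

What does it take to bend each partner into its shape at the saddle point? For these two bent molecules, the electronic distortion energy of partner B at B3LYP-D3(BJ)/ma-def2-SVP (with p functions on hydrogen) in a conductor-like polarizable continuum model of water, 24.3 kcal/mol, is smaller than that of partner A, 48.2 kcal/mol. With the interaction counted in, the 48.2 kcal/mol of electronic energy to distort partner A, the 24.3 kcal/mol of electronic energy to distort partner B and the electronic interaction energy of -59.6 kcal/mol between them add up to the barrier of 12.9 kcal/mol in electronic energy above the separated molecules at B3LYP-D3(BJ)/ma-def2-SVP (with p functions on hydrogen) in a conductor-like polarizable continuum model of water.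

Where does the step end? The computed step closes with a reaction energy in electronic energy between the separate, relaxed molecules of the two sides at M06-2X/def2-TZVP//B3LYP-D3(BJ)/ma-def2-SVP (with p functions on hydrogen) in a conductor-like polarizable continuum model of water that comes to 9.0 kcal/mol.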